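Which bonds change in the step `C=[C:9]([N:3](CN)[NH2:5])[CH2:2]O>>[H]/[N:5]=[N+:3](\CN)[C-:9]=C.O[CH3:2]`, and how high is its barrier? In the reactant `C=[C:9]([CH2:2]O)[N:3]([NH2:5])CN`, C9 is an alkene carbon: it bears a terminal methylene through a double bond, and through single bonds the hydroxymethyl carbon C2 and the nitrogen N3. N3 carries, beside C9, the amino nitrogen N5 and an aminomethyl group. N5 bears two hydrogens, one of them H5, and C2 bears the hydroxyl oxygen and two hydrogens. A carbon-hydrogen bond forms, a carbon-carbon bond breaks, a hydrogen-nitrogen bond breaks and a nitrogen-nitrogen single bond becomes a double bond: this pattern the step shares with the other members of its class, steps that start from one molecule, all from a public data set, all recomputed at one level. The sorting looks at the changing bonds and at which of them share an atom, at nothing beyond in the molecule; the members hold up to 10 non-hydrogen atoms.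

The hydrogen involved here is H5: N5-H5 breaks and C2-H5 forms. C2-C9 breaks as well, and the molecule comes apart into two products. One is methanol `[CH3:2]O`, in which C2 now bears the former H5 beside its two hydrogens and the hydroxyl oxygen. The other is `[H]/[N:5]=[N+:3](/[C-:9]=C)CN`. In it N3-N5 rises to a double bond, N3 bears a formal positive charge and N5 keeps one hydrogen. C9, now bonded to N3 and the methylene carbon alone, bears a formal negative charge.

The two barriers are taken from the minimum at the reactant end of the path; one level serves throughout, B3LYP-D3(BJ)/def2-SVP in the gas phase, for geometries and harmonic frequencies too; in this class one molecule passes through the saddle point. A barrier with zero-point energy is the electronic barrier plus the change in the energy that vibrations retain at absolute zero. With zero-point energy the barrier of this step reads 78.3 kcal/mol, in electronic energy 84.2 kcal/mol: they differ by the correction, -5.9 kcal/mol. Over 51 counted steps of the class: a median correction of -5.3 kcal/mol, -6.0 kcal/mol to -4.7 kcal/mol for four in five; this step's correction lies inside that range. To estimate a further step of this class, take 5.3 kcal/mol off its electronic barrier and expect to be within 0.7 kcal/mol, as for at least four in five counted steps. 84.2 kcal/mol less 5.3 kcal/mol leaves 78.9 kcal/mol; computed: 78.3 kcal/mol; the gap, 0.6 kcal/mol, lies inside the margin.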